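The 4-pyridyl member: `C[C@@:4]1(c2ccncc2)[CH2:7][CH:8]=[N:2]1>>C/[C:4](c1ccncc1)=[N:2]\[CH:8]=[CH2:7]`. The 3-methoxyphenyl member: `COc1cccc([C@:4]2(C)[CH2:7][CH:8]=[N:2]2)c1>>COc1cccc(/[C:4](C)=[N:2]/[CH:8]=[CH2:7])c1`.

Taken from left to right as drawn, each of the two reactions is a four-electron ring opening of a 1-azetine.

Both reactions share one core. Each left-hand side holds a four-membered ring of one nitrogen and three carbons, and each right-hand side an open chain of the same four atoms. In the ring, C4 is bonded to N2 and C7, C7 is a methylene carbon bonded to C8, and C8 carries the double bond to N2. C4 also bears a methyl group and the group that varies. Between the two sides C7-C4 breaks and is absent from the right-hand side. C7-C8 rises to a double bond, with C7 as the methylene end of the chain. N2-C4 rises to a double bond as well, and C8-N2 drops to a single bond. The one group changed from member to member is the ring on C4: a pyridine ring in the 4-pyridyl member, a benzene ring carrying a methoxy group in the 3-methoxyphenyl member. On both sides of each reaction this group is bonded directly to C4, an atom whose bonds change. In the 4-pyridyl member the ring nitrogen stands opposite the ring carbon bonded to C4; in the 3-methoxyphenyl member the methoxy group stands two ring positions from that carbon.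

Lower means further towards the negative; at 1.0 kcal/mol or less apart, two reaction energies are too close to call; neither the kind of energy nor the level changes: each number is an electronic reaction energy at B3LYP-D3(BJ)/def2-SVP; reactants and products keep their gas-phase structures, and the solvent model is applied to these in a single-point calculation; both reaction energies are defined alike: the difference between the reactant and the product, each at its lowest located minimum, with the left-hand side subtracted.

In the gas phase, -11.7 kcal/mol is computed as the reaction energy of the 4-pyridyl member, -12.5 kcal/mol as that of the 3-methoxyphenyl member, 0.8 kcal/mol from each other: no lower member is named.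

In a conductor-like polarizable continuum model of acetonitrile the reaction energy of the 4-pyridyl member is -11.0 kcal/mol and that of the 3-methoxyphenyl member -12.2 kcal/mol, so that the 3-methoxyphenyl member lies 1.2 kcal/mol lower.

The 3-methoxyphenyl member's reaction energy less the 4-pyridyl member's equals the energy of an exchange on paper, in which the 3-methoxyphenyl member's reaction runs forwards and the 4-pyridyl member's backwards.

The shifts from the gas phase to the conductor-like model of acetonitrile are +0.7 kcal/mol (the 4-pyridyl member) and +0.3 kcal/mol (the 3-methoxyphenyl member): the difference goes from -0.8 kcal/mol to -1.2 kcal/mol, a change of 0.4 kcal/mol.

Within the class (313 counted pairs from 264 reactions), the median sizes are 0.9 kcal/mol for the shift of a reaction energy and 0.4 kcal/mol for the change of a difference; in eight pairs out of ten the change stays at 0.8 kcal/mol or less; for the 232 pairs that can be ranked in the gas phase, the ranking in the conductor-like model of acetonitrile is the same in 218, reversed in none and too close to call in 14; the pairs counted for the class include this pair.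

For one more pair from the class, the difference in the gas phase serves as the estimate in the conductor-like model of acetonitrile, to within 0.8 kcal/mol eight times out of ten; of the 232 ranked pairs the ranking survives in 218; a difference changes by 0.4 kcal/mol in the median, a reaction energy on its own shifts by 0.9 kcal/mol: at least twice as much; the counts compare one setting with the other and give no verdict on the continuum model.

Held against that rule, this pair's difference changes by 0.4 kcal/mol, within the rule's 0.8 kcal/mol; in the gas phase no lower member can be named, while in the conductor-like model of acetonitrile the 3-methoxyphenyl member lies lower.

How often such an estimate holds was counted on some computed cases of the class; for further cases it may hold less often.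

With the geometries unchanged, a better level, ωB97M-V/def2-TZVP, gives gas-phase reaction energies of -4.7 kcal/mol for the 4-pyridyl member and -5.4 kcal/mol for the 3-methoxyphenyl member.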